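`C[C@:9]1([CH:4]=O)[CH:1]=[CH:2][CH:5]=[C:8]1C=O`

Let us read the left-hand structure as drawn. We have a five-membered carbon ring. C9 is its saturated carbon, and it carries a methyl group and a formyl group whose carbon is C4. Next door sits C8, joined to C5 by a ring double bond, and it carries a second formyl group. The other ring double bond joins C1 and C2. We write the step out in full: `C[C@:9]1([CH:4]=O)[CH:1]=[CH:2][CH:5]=[C:8]1C=O>>C[C:9]1=[CH:1][CH:2]=[CH:5][C@@:8]1(C=O)[CH:4]=O`.

The step drawn here, read from left to right, is a [1,5]-sigmatropic shift of an acyl group around a cyclopentadiene ring.

Reading across, we see C4-C8 form and C4-C9 break. In the ring as drawn, C9-C1 rises to a double bond and C5-C2 rises to a double bond, while C8-C5 drops to a single bond and C2-C1 drops to a single bond. On the right, C8 carries both formyl groups, and C9 keeps its methyl group and sits in the ring diene.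

What would one expect from the structures alone? The forecaster reasoned that C4 could bridge C8 and C9 in a cyclic array of electrons. The forecaster expected the two bonds to change together because both would share that one flow of electrons. The path should then run in one stage through a single transition state. The forecaster judged that the formyl group on C8 would withdraw electron density from the diene end that must accept C4. That withdrawal should raise the barrier. The forecaster reasoned that the conjugation between one formyl group and the diene would be lost, and it expected a transition state near the middle of the path.

Now we turn to the calculation, and we fix our terms: barriers are counted from the minimum at the reactant end of the path; unless something else is named they are given in electronic energy, in the gas phase, at B3LYP-D3(BJ)/def2-SVP. By bond order is meant the Wiberg bond order in the IAO basis, by charge the IAO charge.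

Take the atoms C4, C8 and C9: 2% into the stretch of the path in which the bonds change, the electronic energy at B3LYP-D3(BJ)/def2-SVP in the gas phase stands at 2.5 kcal/mol above the minimum at the reactant end of the path; C4-C8 is 2.25 Å long (bond order 0.08), C4-C9 is 1.58 Å long (0.85).

Where does the transition state lie? The transition state comes at 53% of the stretch of the path in which the bonds change. The blind forecast that the transition state would be central holds: judged by how far the bond changes have come at the transition state, 54% on average (under 40% early, over 60% late), the transition state is central; the per cent of the stretch says where it lies on the way, which is another measure.

How high is the climb? The calculation gives a barrier of 15.7 kcal/mol in electronic energy above the minimum at the reactant end of the path at ωB97M-V/def2-TZVP//B3LYP-D3(BJ)/def2-SVP in the gas phase. The path's own energies carry a barrier of 15.3 kcal/mol in electronic energy above the minimum at the reactant end of the path at B3LYP-D3(BJ)/def2-SVP in the gas phase. The blind forecast of 24.0 kcal/mol for the barrier in electronic energy above the minimum at the reactant end of the path at B3LYP-D3(BJ)/def2-SVP in the gas phase lies 8.7 kcal/mol over the calculated value.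

What of each bond on its own? C4-C8 is half changed at 54% of the stretch of the path in which the bonds change, and C4-C9 is half changed at 48% of that stretch. On the sequence of the two, the blind forecast that the two bonds would change together along the path has the numbers leaning slightly against it: they put the breaking of C4-C9 ahead, though not by enough on every measure for a firm call. The forecast that the path would run in one stage holds: along the path the bonds change in one stage.

We look again at C4-C8 and C4-C9: 73% into the stretch of the path in which the bonds change, the electronic energy at B3LYP-D3(BJ)/def2-SVP in the gas phase stands at 10.4 kcal/mol above the minimum at the reactant end of the path; C4-C8 is 1.64 Å long (bond order 0.76), C4-C9 is 2.13 Å long (0.15). At 73% of that stretch the path is not yet at its end: the energy there lies 5.4 kcal/mol above the minimum at the product end of the path. The step has a reaction energy of 5.0 kcal/mol in electronic energy between the minima at the two ends of the path at B3LYP-D3(BJ)/def2-SVP in the gas phase.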